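Which groups sit at the reacting atoms of `CC(=O)[C:1]#[N+:8][O-:9].COC[C:2]#[CH:4]>>COC[c:2]1[c:1](C(C)=O)[n:8][o:9][cH:4]1`? In `CC(=O)[C:1]#[N+:8][O-:9]` an acetyl group stands on C1, joined through its carbonyl carbon. In `[CH:4]#[C:2]COC` a methoxymethyl group stands on C2, joined through its methylene carbon, and C4 carries a hydrogen. The step drawn here, read from left to right, is a 1,3-dipolar cycloaddition of a nitrile oxide to an alkyne.

What does each partner bring to the reaction? The nitrile oxide brings a chain of three atoms: C1, N8 and O9. C1 is triply bonded to N8, N8 carries a formal positive charge, and O9, singly bonded to N8, carries a formal negative charge. The alkyne brings C2 and C4, triply bonded to each other. Its ether oxygen stands one carbon away from C2 and is bonded to the same atoms on both sides of the arrow. The carbonyl group of the acetyl substituent also keeps its bonds as drawn.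

Which atoms become joined? Two bonds form. C1-C2 joins the carbon of the nitrile oxide to the alkyne carbon that bears the methoxymethyl group, and O9-C4 joins the oxygen to the alkyne carbon that bears the hydrogen. Of the two possible pairings of the ends, this is the one drawn.

What is new in the product? `COC[c:2]1[cH:4][o:9][n:8][c:1]1C(C)=O` holds every atom of both partners, with a ring of five atoms, C1, C2, C4, O9 and N8, and it has no formal charges. With alternating bonds drawn in the ring, C1-N8 and C2-C4, each triple in the reactants, are double bonds. C1 now bears the acetyl group, C2 the methoxymethyl group, and C4 its hydrogen and O9.

Geometries from B3LYP-D3(BJ)/def2-SVP; on them electronic energies in the gas phase, barriers from the separated molecules. From B3LYP-D3(BJ)/def2-SVP to ωB97M-V/def2-TZVP this step's barrier goes from 7.3 kcal/mol to 11.9 kcal/mol: by +4.6 kcal/mol. The class's own record, 111 steps computed alike: a median move of +4.4 kcal/mol, eight of ten from +3.4 kcal/mol to +6.1 kcal/mol: this step lies inside that span. What to allow for on a next step of this class computed alike: 1.7 kcal/mol around the barrier at B3LYP-D3(BJ)/def2-SVP with the class's median added, as in eight of ten or more of these steps. For this step the sum is 11.7 kcal/mol and the barrier at ωB97M-V/def2-TZVP 11.9 kcal/mol: 0.2 kcal/mol apart, within the allowance; without the median added the miss is 4.6 kcal/mol; this step is itself among the 111 steps counted.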